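Note to self, start from the drawing and the groups at the reacting atoms: `C=C[C:9]#[N+:3][O-:2].C[C:8](c1ncco1)=[O:4]>>C=C[C:9]1=[N:3][O:2][C@@:8](C)(c2ncco2)[O:4]1`. As drawn, from left to right, this step is a 1,3-dipolar cycloaddition of a nitrile oxide to a carbonyl group. The left molecule, `C=C[C:9]#[N+:3][O-:2]`, is a nitrile oxide: a chain of C9, N3 and O2 with a triple bond from C9 to N3, a formal plus on N3, a formal minus on O2 and a vinyl group on C9. The other molecule, `C[C:8](=[O:4])c1ncco1`, is a methyl ketone. Its carbonyl carbon C8 carries O4 as the double-bonded oxygen, a methyl group and an oxazole ring, joined through the ring carbon between the ring nitrogen and the ring oxygen. The product side is one molecule, `C=C[C:9]1=[N:3][O:2][C@@:8](C)(c2ncco2)[O:4]1`, a neutral ring of five atoms: C9, N3, O2, C8 and O4. New bonds: C9-O4, from the nitrile carbon to the carbonyl oxygen, and O2-C8, from the oxide oxygen to the carbonyl carbon. No bond is gone outright. C9-N3 is a double bond on the product side, and O4-C8 drops to a single bond. The formal charges on N3 and O2 are gone. C8 now holds four different groups, O2, O4, methyl and the oxazole ring, and the drawing gives it one fixed configuration. The geometries come from B3LYP-D3(BJ)/def2-SVP and stay the same at both levels; the comparison is of electronic energies in the gas phase; a reaction energy is the difference between the separate, relaxed molecules of the two sides. For this step the calculation gives a reaction energy of -35.5 kcal/mol at M06-2X/def2-TZVP and of -38.4 kcal/mol at ωB97M-V/def2-TZVP: the reaction energy shifts by -2.9 kcal/mol. Among the 73 steps counted for this class, the shift has its median at -2.1 kcal/mol; -2.7 kcal/mol to -1.2 kcal/mol holds eight of ten; this step is among those counted and lies under that span. As to a further step of the class, the estimate of the reaction energy at ωB97M-V/def2-TZVP is the value at M06-2X/def2-TZVP less 2.1 kcal/mol, usually to within 0.9 kcal/mol (how far the span above reaches from its median); what the margin covers is the shift's spread among the counted steps, not the error of either level. For this step the rule yields -35.5 kcal/mol less 2.1 kcal/mol, that is -37.6 kcal/mol; the calculation at ωB97M-V/def2-TZVP has -38.4 kcal/mol; the difference, 0.8 kcal/mol, is inside the margin; since the margin is the span's longer side, a step beyond the end nearer the median can still lie inside it.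

How often such an estimate holds was counted on some computed cases of the class; for further cases it may hold less often.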